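Student: How does the open chain `C=C(C)/C(C)=N/O` close to the small ring `CC1=C(C)N(O)C1`, and how high is the climb?

Let us start with what the drawn structures tell us. With labels the reaction is `C[C:6](=[CH2:1])/[C:8](C)=[N:2]/O>>C[C:6]1=[C:8](C)[N:2](O)[CH2:1]1`. C1 is a terminal methylene carbon, doubly bonded to C6. C6 carries a methyl group and is joined by a single bond to C8. C8 carries the second methyl group and is doubly bonded to N2, and N2 bears a hydroxyl group. The four labelled atoms make a chain with C1 and N2 at its ends.

In the product those ends are joined, so a ring of four atoms closes. The bond C1-N2 forms. The bond C6-C1 drops to a single bond, C8-C6 rises to a double bond, and C8-N2 drops to a single bond. No bond is lost outright. The hydroxyl group stays on N2, and the two methyl groups end up on the two carbons of the ring's double bond.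

What would one expect from this alone? A forecaster who saw only the structures reasoned that the step is a thermal ring closure of a conjugated chain. It reasoned that the ends would twist until their lobes could overlap across the ring. The forecaster expected a markedly endothermic step, since two conjugated double bonds would be traded for one double bond in a small ring. The forecaster thought that none of the substituents could lower the barrier much. It compared the step with the all-carbon closure and expected the nitrogen ring to cost something extra. The forecaster inferred that the transition state should look like the product. The forecaster pictured one continuous bond-forming motion through one transition state.

Now we walk along the path. Two conventions come in here: what follows is electronic energy at B3LYP-D3(BJ)/def2-SVP in the gas phase wherever nothing else is named, with each barrier counted from the minimum at the reactant end of the path, and the charges are IAO charges and the bond orders are of Wiberg's kind, in the IAO basis.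

Look at the two chain ends where the bond changes start: at 1% of the stretch of the path in which the bonds change the electronic energy at B3LYP-D3(BJ)/def2-SVP in the gas phase is 16.3 kcal/mol above the minimum at the reactant end of the path, with C1-N2 at 2.47 Å (bond order 0.12).

The next thing to ask is where the top of the path lies. The calculation puts it as follows: the transition state comes at 60% of the stretch of the path in which the bonds change. On the position of the transition state: the blind forecast that the transition state would be late does not hold: judged by how far the bond changes have come, the transition state is central.

How high is that top? The calculation gives a barrier of 40.1 kcal/mol in electronic energy above the minimum at the reactant end of the path at B3LYP-D3(BJ)/def2-SVP in the gas phase. Energies on the same geometries at the second level give a barrier of 41.8 kcal/mol in electronic energy above the minimum at the reactant end of the path at ωB97M-V/def2-TZVP//B3LYP-D3(BJ)/def2-SVP in the gas phase. On the height: the blind forecast of 44.0 kcal/mol for the barrier in electronic energy above the minimum at the reactant end of the path at B3LYP-D3(BJ)/def2-SVP in the gas phase came out 3.9 kcal/mol too high.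

Then look at the same pair of atoms at the far end of the stretch, where the ring stands closed: at 100% of the stretch of the path in which the bonds change the electronic energy at B3LYP-D3(BJ)/def2-SVP in the gas phase is 27.0 kcal/mol above the minimum at the reactant end of the path, with C1-N2 at 1.58 Å (bond order 0.91).

On the shape of the path: the blind forecast that the path would run in one stage holds: the path has a single stage.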